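How high is the barrier in `N#Cc1c(c(Cl)c2c(c(N)nc(n2)N)[c:1]1[Cl:9])Cl.Fc1cc[c:6]([O-:2])cc1>>c1(nc(nc2c(Cl)c(c(C#N)[c:1]([O:2][c:6]3ccc(cc3)F)c21)Cl)N)N.[Cl-:9]`, and how long are the two changing bonds at the saddle point?

Seeing only the structures, the forecaster thought that C1 should be strongly activated, with the cyano group right beside it. It reasoned that incoming negative charge could spread onto the cyano-bearing carbon, into the pyrimidine ring and onto the chlorine-bearing carbon opposite C1. It thought that the other two chlorines would add inductive withdrawal, and that the two amino groups would temper this somewhat.

Let us pause on what is drawn. What happens here is an attack by an anion at an aromatic carbon that bears a halogen. On the left, C1 carries Cl9, and O2 sits on C6 of the 4-fluorophenoxide. On the right, O2 bridges C1 and C6, and chloride stands alone, so C1-O2 forms and C1-Cl9 breaks.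

Back to the forecaster's reasoning. It judged chloride a good leaving group and phenoxide a fairly soft, stabilised nucleophile. It expected a single concerted displacement, or something very close to it, with at most a shallow adduct. It pictured a near-tetrahedral carbon at the transition state, with both partners partly bonded. The forecaster reasoned that the cyano group and the peri amino group flanking C1 would make bringing in the aryloxy group costly. It assumed that ion-dipole attraction would stabilise the reactant pair, and that the barrier would therefore stay clear of zero. It expected a roughly central transition state, with C1-O2 partly formed and C1-Cl9 stretched beyond its length in the reactant.

Now we can turn to the calculation. The source of the energies and geometries is OrbMol v2, a neural network potential. Barriers count from the partners' complex, as gas-phase electronic energy.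

Let us take the energies next. The step as a whole comes with a -28.3 kcal/mol reaction energy from start to end of the path, the products staying together as one complex. The saddle point carries a barrier of 6.0 kcal/mol. The blind forecast of 12.0 kcal/mol for the barrier turned out 6.0 kcal/mol too high. The barrier starts from a single arrangement and conformer of the partners, and a lower one may exist.

Then come the two bonds, one at a time. GFN2-xTB yielded charges and Wiberg bond orders. For the carbon-oxygen bond, the product shows C1-O2 of length 1.36 Å at the path's product end, and the saddle point shows C1-O2 measuring 1.87 Å at the transition state. The guess of 1.90 Å for C1-O2 lay 0.03 Å too long. That same structure has a C1-O2 bond order of 0.41 and a C6-O2 bond order of 1.22.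

That leaves the bond to chlorine, and here the saddle point carries a C1-Cl9 bond order of 0.94. The reactant has C1-Cl9 measuring 1.73 Å at the path's start, and the saddle point has C1-Cl9 measuring 1.77 Å in the transition state. The forecast of 1.95 Å for C1-Cl9 came out 0.18 Å too long. The potential was trained to match ωB97M-V with def2-TZVPD. The energy of the saddle point was lowered by three tenths of a kcal/mol, a correction fitted to DFT on similar steps.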